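In `CNC(=O)[CH2:3]/[CH:5]=[CH:2]\[CH:9]=[CH2:8]` the carbon C3 carries the migrating hydrogen H3 and sits next to the amide carbonyl on one side and the alkene carbon C5 on the other. C5 is doubly bonded to C2, C2 is singly bonded to C9, and C9 is doubly bonded to the terminal methylene carbon C8.

Which bonds must change to reach `CNC(=O)/[CH:3]=[CH:5]\[CH:2]=[CH:9]/[CH3:8]`? H3-C3 breaks and H3-C8 forms. C3-C5 rises to a double bond, as C2-C9 rises to a double bond. C5-C2 drops to a single bond, and C9-C8 drops to a single bond. The product chain then runs from the carbonyl through both double bonds to a methyl end. In the transition state the amide carbonyl is s-trans to the forming C3-C5 double bond.

How high should the climb be? The forecaster mistakenly took the diene, rather than the carbonyl, to be s-trans, and reasoned that a diene extended about its central single bond could not bring the terminal carbon round to the hydrogen in a cyclic array. It thought that the bond from carbon to hydrogen would have to be largely broken ahead of the new one. The forecaster judged that the carbonyl and the allylic positions would help somewhat, but that this help could not make up for the supposedly missing cyclic overlap. A barrier above that of an ordinary cyclic shift was expected.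

What of the energy of the reaction? The forecaster argued that joining both double bonds and the carbonyl into one conjugated chain should release energy, and that the cis arrangement at the new double bond would take part of it back.

A convention is needed now: what follows is electronic energy at ωB97M-V/def2-TZVP on geometries from B3LYP-D3(BJ)/def2-SVP in the gas phase wherever nothing else is named, with each barrier counted from the reactant at its lowest located minimum.

For the saddle point the calculation finds a 38.2 kcal/mol barrier in electronic energy above the reactant at its lowest located minimum at ωB97M-V/def2-TZVP//B3LYP-D3(BJ)/def2-SVP in the gas phase. On the height of the climb, the blind forecast of 62.0 kcal/mol for the barrier in electronic energy above the reactant at its lowest located minimum at ωB97M-V/def2-TZVP//B3LYP-D3(BJ)/def2-SVP in the gas phase came out 23.8 kcal/mol too high.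

From where else can the count start? Taken from the end of the path itself, the same saddle point stands as a 36.1 kcal/mol barrier in electronic energy above the minimum at the reactant end of the path at ωB97M-V/def2-TZVP//B3LYP-D3(BJ)/def2-SVP in the gas phase.

The two sides of the step differ by a reaction energy of -0.9 kcal/mol in electronic energy between the separate, relaxed molecules of the two sides at ωB97M-V/def2-TZVP//B3LYP-D3(BJ)/def2-SVP in the gas phase. The blind forecast of -6.0 kcal/mol for the reaction energy in electronic energy between the separate, relaxed molecules of the two sides at ωB97M-V/def2-TZVP//B3LYP-D3(BJ)/def2-SVP in the gas phase came out 5.1 kcal/mol too low.

What do other levels make of the same structures? Side by side, on the geometries optimised at B3LYP-D3(BJ)/def2-SVP, the saddle point's and those of the minima on both sides, the barrier in electronic energy above the reactant at its lowest located minimum in the gas phase comes to 34.0 kcal/mol at B3LYP-D3(BJ)/def2-SVP, 35.9 kcal/mol at B3LYP-D3(BJ)/def2-TZVP, 36.9 kcal/mol at M06-2X/6-31G(d), 37.9 kcal/mol at M06-2X/def2-TZVP and 38.2 kcal/mol at ωB97M-V/def2-TZVP.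

Does a surrounding medium matter to this number? For the polar case, going from the gas phase to the SMD (solvation model based on density) continuum model of acetonitrile at B3LYP-D3(BJ)/def2-SVP, in electronic energy, moves the barrier, counted from the reactant at its lowest located minimum, by 0.4 kcal/mol, which counts as about the same. For the other medium, going from the gas phase to the SMD (solvation model based on density) continuum model of toluene at B3LYP-D3(BJ)/def2-SVP, in electronic energy, moves the barrier, counted from the reactant at its lowest located minimum, by 0.0 kcal/mol, which counts as about the same.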